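On seeing `C[N:5](C)[C:6](O)(O)[CH:7]=[CH2:8]` and `C[N:5](C)[CH2:8][CH:7]=[C:6](O)O`, the forecaster thought of a shift of the dimethylamino group from one end of a three-carbon unit to the other. The drawn structures show what must happen. N5 is bonded to C6, the carbon that carries the two hydroxyl groups. In the product N5 is bonded to C8, the former methylene end of the alkene. The N5-C6 bond breaks and the C8-N5 bond forms. The C8-C7 bond drops to a single bond, and the C6-C7 bond rises to a double bond. The reacting atoms N5, C6, C7 and C8 close a ring of four atoms at the transition state.

The forecaster reasoned that the migrating atom has a lone pair that could reach for C8 while its old bond stretches. It reasoned that the step should therefore look like an internal allylic displacement, which would cost less than the same shift of a carbon group. The forecaster argued that positive charge would build on the three-carbon fragment as the nitrogen departs, and that the oxygen lone pairs on C6 would spread this charge. Against this, the forecaster judged the departing amide-like fragment to be a poor leaving group that could not separate as an ion pair without a surrounding medium. From these two sides it expected a barrier between easy and prohibitive. For the geometry, the forecaster pictured the nitrogen bridging the two ends of the fragment, with both partial bonds expected to be long and close to each other in length. It reasoned that the support from oxygen should leave the breaking bond stretched a little less than the forming bond. The forecaster thought that reactant and product should differ little in energy, so that the transition state would be central.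

The geometry comes before the energies. At its start, the optimised path has N5-C6 at 1.46 Å at the reactant end of the path, and at its close C8-N5 at 1.46 Å at the product end of the path. The saddle point, marked by a single imaginary frequency of 478i cm-1, has C8-N5 at 2.15 Å at the transition state. On the forming bond, the forecast of 2.10 Å for C8-N5 was 0.05 Å too short, which counts as a hit. The bond to the old carbon is found as N5-C6 at 2.17 Å. The forecast of 2.05 Å for N5-C6 was 0.12 Å too short, which counts as a hit.

How far the bonds have changed is a question of bond orders; bond orders are Wiberg bond orders in the IAO basis and charges are IAO charges, at B3LYP-D3(BJ)/def2-SVP. The nitrogen is tied to the two ends by C8-N5 with a bond order of 0.44 at the transition state and N5-C6 with a bond order of 0.37. In the carbon chain the calculation finds C8-C7 with a bond order of 1.47 and C6-C7 with a bond order of 1.21. As a measure of progress, the two forming and breaking bonds have made 54% of their change in bond order on average. The path also carries a synchronicity of 0.82 at the transition state, and along the path the bonds change in one stage. Regarding the place of the saddle point, the blind forecast that the transition state would be central holds: this is a central transition state.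

The energies remain, and for these the level is M06-2X/def2-TZVP//B3LYP-D3(BJ)/def2-SVP in the gas phase and the energies are given in electronic energy, unless something else is named; a barrier is counted from the minimum at the reactant end of the path. Between the two ends of the path lies a reaction energy in electronic energy between the minima at the two ends of the path at M06-2X/def2-TZVP//B3LYP-D3(BJ)/def2-SVP in the gas phase that comes to -1.0 kcal/mol. The height of the saddle point was evaluated with three functionals. The level of the geometry itself yields a barrier in electronic energy above the minimum at the reactant end of the path at B3LYP-D3(BJ)/def2-SVP in the gas phase that comes to 60.2 kcal/mol. A second evaluation has a barrier in electronic energy above the minimum at the reactant end of the path at ωB97M-V/def2-TZVP//B3LYP-D3(BJ)/def2-SVP in the gas phase that comes to 68.2 kcal/mol. The third is a barrier in electronic energy above the minimum at the reactant end of the path at M06-2X/def2-TZVP//B3LYP-D3(BJ)/def2-SVP in the gas phase that comes to 69.6 kcal/mol. For this quantity, the blind forecast of 38.0 kcal/mol for the barrier in electronic energy above the minimum at the reactant end of the path at M06-2X/def2-TZVP//B3LYP-D3(BJ)/def2-SVP in the gas phase was 31.6 kcal/mol too low.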